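Start with the groups, on the step as drawn: `COC(OC)/C(C)=[C:2]1\[CH2:4][C:3](=O)[O:9]1>>COC(OC)C(C)=[C:2]=[CH2:4].O=[C:3]=[O:9]`. In the reactant, C2 sits in a four-membered ring with C4, C3 and O9, and its double bond points out of the ring to a carbon bearing a methyl group and a dimethoxymethyl group. C4 is the ring methylene between C2 and C3, C3 is the lactone carbonyl carbon, and O9 is the ring oxygen bridging C3 and C2. As drawn, from left to right, this step is a loss of carbon dioxide from a 4-alkylidene beta-lactone to an allene. Two ring bonds break, C4-C3 and O9-C2, and these two share no atom. Note for later: the ring opens into two molecules. One is `O=[C:3]=[O:9]`, made of C3, O9 and the carbonyl oxygen, where C3-O9 rises to a double bond. The other is `[CH2:4]=[C:2]=C(C)C(OC)OC`, where C4-C2 rises to a double bond, C2 now bears two double bonds, and C4 is a terminal methylene.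

Measured from the reactant at its lowest located minimum, the two barriers share one level, B3LYP-D3(BJ)/def2-SVP in the gas phase, which also gave geometries and harmonic frequencies; in this class one molecule passes through the saddle point. At absolute zero the vibrations still hold energy, the zero-point energy; its change up to the saddle point corrects the electronic barrier. For this step the calculation gives 46.8 kcal/mol in electronic energy and 43.9 kcal/mol with zero-point energy: its correction is -2.9 kcal/mol. 60 of this class's steps give a median correction of -3.0 kcal/mol; their middle four fifths span -3.3 kcal/mol to -2.7 kcal/mol; the step told here lies inside that range. The rule to carry over: electronic barrier less 3.0 kcal/mol gives the barrier with zero-point energy, within 0.3 kcal/mol for at least four in five counted steps. Here: 46.8 kcal/mol less 3.0 kcal/mol leaves 43.8 kcal/mol, against 43.9 kcal/mol computed: 0.1 kcal/mol apart, inside the margin.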